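The bonds to be made and broken are read off the reaction as drawn, `[CH2:8]=[S+:9][O-:6].C1C[CH:5]=[CH:7]C1>>C1C[C@H:5]2[CH2:8][S:9][O:6][C@H:7]2C1`. The step drawn here, read from left to right, is a 1,3-dipolar cycloaddition of a sulfine (a thiocarbonyl oxide) to an alkene. Two bonds form: C8-C5 and O6-C7. C8-S9 drops to a single bond, and C5-C7 drops to a single bond. The left side holds two molecules. The sulfine `[CH2:8]=[S+:9][O-:6]` is an open chain of three heavy atoms, with a formal positive charge on S9 and a formal negative charge on O6; its carbon end, C8, carries two hydrogens. The alkene `[CH:7]1=[CH:5]CCC1` is cyclopentene, a five-membered carbon ring whose double bond joins C5 and C7, each of which carries one hydrogen. The right side holds one molecule, `C1C[C@H:5]2[CH2:8][S:9][O:6][C@H:7]2C1`, with no formal charge on any atom. Its new ring has five members, C5, C8, S9, O6 and C7, and shares C5-C7 with the carbon ring of the alkene. C5 and C7 are drawn as stereocentres in the product, each still carrying its one hydrogen. Each reaction energy is the difference between the separate, relaxed molecules of the two sides: what the product side has, less what the reactant side has; geometries, harmonic frequencies and energies are all computed at B3LYP-D3(BJ)/def2-SVP in the gas phase; in this class two molecules become one; free energies are for ideal gases at 298.15 K, each species at 1 atm. The correction of this step is +18.6 kcal/mol: its reaction energy is -48.3 kcal/mol in electronic energy and -29.7 kcal/mol in free energy. +14.6 kcal/mol is the entropy term by itself: two freely moving molecules have become one, which trades translation and rotation for vibration; the remaining +4.0 kcal/mol of the correction comes from zero-point energy and thermal enthalpy. For the 22,021 computed steps of whatever class in which two molecules become one, the largest with 28 non-hydrogen atoms, the median of the corrections is +18.1 kcal/mol and four in five fall between +16.1 kcal/mol and +19.7 kcal/mol; without a class to go by, the estimate is the electronic reaction energy plus 18.1 kcal/mol, give or take 2.0 kcal/mol. That margin comes from the classes counted, most of them cycloadditions, and does not hold for every class: many steps that join two molecules add only about 15 kcal/mol. Among 512 counted steps of this class the median correction is +18.6 kcal/mol; +17.7 kcal/mol to +19.7 kcal/mol holds four in five; this step lies inside that range. Knowing the class sharpens the estimate: add 18.6 kcal/mol to the electronic reaction energy of a further step to reach the one in free energy, margin 1.1 kcal/mol (how far that range reaches from its median); the margins told here describe the correction's spread, not the reaction energy's accuracy. Worked on this step, the rule by the count of molecules gives -30.2 kcal/mol; computed: -29.7 kcal/mol; 0.5 kcal/mol apart, inside the count's margin of 2.0 kcal/mol. The class's rule on this step: -48.3 kcal/mol plus 18.6 kcal/mol gives -29.7 kcal/mol, which is the computed value to the tenth; the nearer estimate is the class's. A basis as small as def2-SVP describes oxidised sulfur poorly. With the geometries unchanged, a better level, ωB97M-V/def2-TZVP, gives this step an electronic reaction energy of -39.6 kcal/mol.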